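Which bonds change when acetaldehyde meets this amino-substituted alkyne, what is the barrier in two kinds of calculation, and what should I allow for on a next step of the same class?

Start with the groups at the reacting atoms, as drawn: `C[CH:5]=[O:6].C#[C:3][N:2](C)C>>C#[C:3][O:6][CH:5](C)[N:2](C)C`. Neither molecule carries a formal charge. In acetaldehyde, `C[CH:5]=[O:6]`, the carbonyl carbon C5 carries a methyl group and one hydrogen, and O6 is bonded to C5 alone. In the second molecule, `C#[C:3][N:2](C)C`, N2 carries two methyl groups, and its third bond goes to C3. That C3 is an alkyne carbon, joined by a triple bond to an unlabelled end carbon with one hydrogen. The steps of its class are taken from two public data sets and computed anew: those in which the same pattern of bonds between the same elements forms, breaks and changes in order.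

Now the step itself. Two bonds form, one breaks, and one changes order. N2-C3 breaks, and the dimethylamino group comes away from the alkyne whole, with both of its methyl groups. N2-C5 forms, which puts that nitrogen on the carbonyl carbon. C3-O6 forms, which puts the carbonyl oxygen on the alkyne carbon in the place of the nitrogen. C5-O6 drops to a single bond, from the double bond drawn in acetaldehyde. At the saddle point, N2, C3, O6 and C5 form a ring of four atoms. The triple bond with its end hydrogen stands as drawn on both sides, and so do the methyl group and the hydrogen on C5. What is new in the product, `C#[C:3][O:6][CH:5](C)[N:2](C)C`, is an open chain in which C5 bears both O6 and N2, and O6 links on to the alkyne.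

Both barriers are electronic energies in the gas phase, counted from the separated molecules, on geometries from B3LYP-D3(BJ)/def2-SVP. At B3LYP/def2-SVP this step's barrier is 48.2 kcal/mol, at B3LYP-D3(BJ)/def2-SVP 41.2 kcal/mol: a move by -7.0 kcal/mol. The 121 steps of its class computed alike show -5.4 kcal/mol in the median for that change, eight of ten between -7.3 kcal/mol and -4.1 kcal/mol: this step lies inside that span. What to allow for on a next step of this class computed alike: 1.9 kcal/mol around the barrier at B3LYP/def2-SVP with the class's median added, as in eight of ten or more of these steps. On this step itself 48.2 kcal/mol with the median added gives 42.8 kcal/mol, 1.6 kcal/mol from the 41.2 kcal/mol at B3LYP-D3(BJ)/def2-SVP: within that allowance; taken as it is, the barrier at B3LYP/def2-SVP misses that at B3LYP-D3(BJ)/def2-SVP by 7.0 kcal/mol; this step is one of the 121 steps counted.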